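The first reaction runs `[H]/N=[C:8](/C)[CH:7](N)[CH2:13][OH:5]>>N[CH:7]=[CH2:13].[H]/N=[C:8](/C)[OH:5]`, and the second reaction runs `C=[C:4](/[CH:11]=[N:9]\O)[CH:14](C)[CH3:10]>>C[CH:14]=[CH2:10].C=[C:4]=[CH:11][NH:9]O`. Of the imine that hands its hydroxyl oxygen across to the imine carbon and comes apart into vinylamine and an imidic acid, and the oxime that sheds propene and leaves an allene, which has the higher barrier in free energy, and how far apart do the two barriers stand?

The first reaction starts from an open chain of four carbons with three functions on it: an imine, an amine and an alcohol. A methyl group and the imine nitrogen sit on C8, and C8 is joined to C7. C7 carries an amino group and is joined in turn to the methylene carbon C13. C13 bears the hydroxyl group, whose oxygen is O5. Bonds to hydrogen sit on the methyl group, the imine nitrogen, C7, the amino nitrogen, C13 and O5.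

In this molecule O5 is the atom that travels. The new bond C8-O5 forms, and C13-O5 breaks. C7-C8 breaks in the same step, which parts the chain between the imine carbon and the carbon with the amino group. C7-C13 rises to a double bond. The reacting atoms C7, C8, O5 and C13 form a ring of four atoms at the transition state. At the end of the step, C7 and C13 make up vinylamine, with the amino group still on C7. C8 keeps its methyl group and its imine nitrogen and now carries O5 in a hydroxyl group, which gives an imidic acid. The hydrogen on O5 stays there throughout.

The second reaction starts from a branched oxime, also an open chain. C4 sits at the branch point: it has a double bond to a terminal methylene group and single bonds to C11 and to C14. C11 is the oxime carbon, with a double bond to N9, and N9 bears a hydroxyl group. C14 is the central carbon of an isopropyl group, and C10 is one of its two methyl carbons. H10 is a hydrogen on C10.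

Here H10 is the atom that travels. C10-H10 breaks and N9-H10 forms, while C14-C4 breaks in the same step and cuts the isopropyl group away from the rest of the molecule. C14-C10 rises to a double bond, C4-C11 rises to a double bond, and C11-N9 drops to a single bond. The six reacting atoms C4, C11, N9, H10, C10 and C14 form a ring at the transition state. At the end of the step, C14 and C10 stand in propene, with the second methyl group still on C14. C4 now lies between two double bonds, the mark of an allene. C11 bears N9, which carries both the former H10 and the hydroxyl group, and the oxime is gone.

The two drawings share a good deal. Each molecule starts with a carbon-nitrogen double bond and a hydroxyl group, and in each a carbon-carbon single bond breaks. Each step has one bond that forms and two that break, and each ends with a new carbon-carbon double bond. They part at what travels: an oxygen with its hydrogen in the first reaction, a lone hydrogen in the second. The ring at the transition state has four atoms in the first reaction and six in the second. The imine double bond survives the first reaction, while the oxime double bond gives way in the second. The first molecule carries two nitrogens and one oxygen, the second one of each.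

Side by side in the drawings, one or more of the bonds that form or break in the second reaction end at a hydrogen atom, in the first reaction none does; both start from one molecule and end as more than one; the two are paired because their electronic barriers lie within 5.0 kcal/mol, their heavy atoms within three, they share no molecule and are not of one class.

Each barrier is counted from the minimum at the reactant end of the path; all stand at ωB97M-V/def2-TZVP on geometries from B3LYP-D3(BJ)/def2-SVP in the gas phase. Temperature 298.15 K; zero-point and thermal terms from a frequency calculation at B3LYP-D3(BJ)/def2-SVP.

From electronic energy to free energy, the first reaction's barrier in kcal/mol reads 78.1 (electronic energy), 74.5 (zero-point energy added), 74.6 (enthalpy), 75.2 (free energy, harmonic, 1 atm), 74.9 (free energy, low modes after Grimme, 1 M).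

For the second reaction, in kcal/mol: 79.0 in electronic energy, 73.3 with zero-point energy, 73.5 as an enthalpy, 73.7 as a free energy (harmonic, 1 atm), 73.3 as a free energy (low modes after Grimme, 1 M).

Moving the standard state from 1 atm to 1 M leaves both free-energy barriers as they are: in each reaction one species goes in and one saddle point comes out. Apart from the standard state, the last step moves the first reaction's barrier by -0.3 and the second's by -0.4 kcal/mol: the low modes' treatment after Grimme.

The two barriers, within 1.0 kcal/mol of each other in electronic energy, lie 1.6 kcal/mol apart in free energy (low modes after Grimme, 1 M), the first reaction's the higher. Step by step, the first reaction's barrier less the second's changes by +2.1 with zero-point energy, by -0.1 on the way to enthalpy, by +0.4 on the way to free energy and by +0.1 kcal/mol in the last step: together +2.5 kcal/mol, from -0.9 kcal/mol in electronic energy to +1.6 kcal/mol in free energy (low modes after Grimme, 1 M); a plus raises the first reaction's barrier against the second's. No other step moves the gap as far as zero-point energy does; among pairs of this kind (a hydrogen at the changing bonds in one reaction alone; both from one molecule to more than one) chosen as this one is, computed alike, in which one step leads at all, it is that step in 81 of every 100. With zero-point energy the second reaction's barrier changes by -5.7 and the first reaction's by -3.6 kcal/mol: the lower step is the second reaction's.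

C10-H10 sits on one methyl group of the isopropyl branch of the oxime. As drawn, the first reaction starts with ten bonds to hydrogen, the second with eleven. The first reaction has ten modes above 2,500 cm-1 in the reactant and ten at the saddle point; the second has eleven and ten; in both the first count equals the number of bonds to hydrogen atoms; C10-H10, the one bond to hydrogen that breaks in the second reaction, stands beside one such mode that is missing at its saddle point; the first reaction has no bond to hydrogen that breaks and keeps every such mode. Of the two zero-point steps the modes above 2,500 cm-1 give +0.7 in the first reaction and -4.4 kcal/mol in the second, the lower in the second reaction; all other modes together give -4.3 in the first and -1.3 kcal/mol in the second.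

The zero-point step is the lower where a hydrogen is among the atoms whose bonds form or break, as in 82 of 100 pairs of this kind; here every pair of the kind is counted, whichever step leads, and only the two zero-point steps are compared. Stretches of bonds to hydrogen make up the modes above 2,500 cm-1; the second reaction's saddle point has one such stretch fewer than the reactant, that of the bond to hydrogen that breaks, and that stretch's zero-point energy comes off the barrier; of the gap of 5.1 kcal/mol that the modes above 2,500 cm-1 put between the two zero-point steps, all other modes together close 3.0 kcal/mol again.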